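A: Which groups sit on the reacting atoms of this step, and which bonds are new on the product side?

B: The groups can be read off the drawing, `C/[N:2]=[N+:5](\C)[N-:4]C(=O)C(F)(F)F.CO/[CH:6]=[CH:3]/C>>CO[C@@H:6]1[N:2](C)[N:5](C)[N:4](C(=O)C(F)(F)F)[C@H:3]1C`. As drawn, from left to right, this step is a 1,3-dipolar cycloaddition of an azimine to an alkene.

On the left, the azimine `C/[N:2]=[N+:5](\C)[N-:4]C(=O)C(F)(F)F` is an open chain of three nitrogens, N2, N5 and N4. N2 carries a methyl group and is joined by a double bond to N5. N5 carries the formal positive charge and a second methyl group, and a single bond joins it to N4. N4 carries the formal negative charge and a trifluoroacetyl group, bonded through its carbonyl carbon.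

Its partner, the alkene `C/[CH:3]=[CH:6]/OC`, has its double bond between C6 and C3. C6 carries one hydrogen and a methoxy group, bonded through oxygen. C3 carries one hydrogen and a methyl group. The methoxy and methyl groups are drawn trans across the double bond.

On the right stands a single molecule, `CO[C@H:6]1[C@H:3](C)[N:4](C(=O)C(F)(F)F)[N:5](C)[N:2]1C`, with a five-membered ring of three nitrogens and two carbons, running from C6 to N2, N5, N4, C3 and back to C6. Two bonds form, N2-C6 and N4-C3, and they close that ring. N2-N5 drops to a single bond, and C6-C3 drops to a single bond. The product is drawn with no formal charge on N5 or N4, and each of the three ring nitrogens has three single bonds. C6 and C3 are drawn in the product as stereocentres, each with a defined configuration.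

Reaction energies are differences between the separate, relaxed molecules of the two sides; the comparison is of electronic energies in the gas phase; both levels are run on one set of geometries, from B3LYP-D3(BJ)/def2-SVP. This step's reaction energy reads -35.4 kcal/mol at B3LYP/def2-SVP and -45.6 kcal/mol at B3LYP-D3(BJ)/def2-SVP, a shift of -10.2 kcal/mol. Over 232 counted steps of this class, shifts run from -10.9 kcal/mol to -7.8 kcal/mol in eight cases of ten, with a median of -9.4 kcal/mol; this step is among those counted and lies inside that span. For a further step of this class, the estimate of the reaction energy at B3LYP-D3(BJ)/def2-SVP is the value at B3LYP/def2-SVP less 9.4 kcal/mol, with a margin of 1.6 kcal/mol (how far that span reaches from its median); what the margin covers is the shift's spread among the counted steps, not the error of either level. Applied to this step, the rule turns -35.4 kcal/mol into -44.8 kcal/mol (less 9.4 kcal/mol); the value computed at B3LYP-D3(BJ)/def2-SVP is -45.6 kcal/mol; the difference, 0.8 kcal/mol, is inside the margin.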